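`CS(=O)(=O)[N:5]=[N+:6]=[N-:9].CO[C:2]#[CH:1]`

Start with the azide. N5 carries a methylsulfonyl group through its sulfur, N6 is the middle nitrogen of the chain with a formal positive charge, and N9 is the terminal nitrogen with a formal negative charge. Now the alkyne. C2 carries a methoxy group through its oxygen, and C1 carries a single hydrogen, so the two ends of the triple bond differ in what stands on them. The reaction as drawn is `CS(=O)(=O)[N:5]=[N+:6]=[N-:9].CO[C:2]#[CH:1]>>CO[c:2]1[n:9][n:6][n:5](S(C)(=O)=O)[cH:1]1`. As drawn, from left to right, this step is a 1,3-dipolar cycloaddition of an azide to an alkyne.

Reading the two sides against each other, N5-C1 is a new bond and N9-C2 is a new bond. The drawn product holds a five-membered ring of two carbons and three nitrogens, in the sequence C1, C2, N9, N6, N5. The sulfonyl-bearing nitrogen N5 is therefore joined to the carbon with the hydrogen, and the methoxy-bearing carbon C2 is joined to the terminal nitrogen N9. C1-C2 is a triple bond on the left and a ring bond on the right; N6-N9 is a link of the azide chain on the left and a ring bond on the right. The methylsulfonyl and methoxy groups stay on the atoms that carried them.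

As a convention, energies are given in electronic energy at B3LYP-D3(BJ)/def2-SVP in the gas phase and a barrier is counted from the complex of the two partners, unless something else is named. Likewise, bond orders are Wiberg bond orders in the IAO basis. With the two new bonds named, where does the transition state lie along the stretch in which they change? 26% of the stretch of the path in which the bonds change lies before the transition state. Early or late is judged here by the bond orders: on average the two forming bonds have come 21% of their way at the transition state (early under 40%, late over 60%), which makes it early; the place on the way, in per cent of the stretch, is a second measure.

The path has a single stage. How high is the barrier on that path? The calculation gives a barrier of 23.8 kcal/mol at B3LYP-D3(BJ)/def2-SVP in the gas phase, in electronic energy, above the complex of the two partners. Beside it stands a barrier of 27.7 kcal/mol at ωB97M-V/def2-TZVP//B3LYP-D3(BJ)/def2-SVP in the gas phase, in electronic energy, above the complex of the two partners.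

The atoms to look at now are N5 and C1, then N9 and C2. How long are N5-C1 and N9-C2 at a point on the climb, and what bond order does each carry? 25% into the stretch of the path in which the bonds change, the electronic energy at B3LYP-D3(BJ)/def2-SVP in the gas phase stands at 23.8 kcal/mol above the complex of the two partners; N5-C1 is 2.20 Å long (bond order 0.26), N9-C2 is 2.30 Å long (0.25).

Past the barrier, what lengths and bond orders do N5-C1 and N9-C2 have? 76% into that stretch the energy stands at -25.3 kcal/mol; N5-C1 is 1.62 Å long (bond order 0.95), N9-C2 is 1.68 Å long (0.94). The point at 76% of that stretch is not the path's end: its energy stands 41.8 kcal/mol above the minimum at the product end of the path. The calculation assigns the step a -67.1 kcal/mol reaction energy at B3LYP-D3(BJ)/def2-SVP in the gas phase, in electronic energy, between the minima at the two ends of the path.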